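Which bonds have to be made and which broken in `[CH:5]#[N+:4][CH2-:1].C[Se][CH:3]=[CH2:2]>>C[Se][C@H:3]1[CH:5]=[N:4][CH2:1][CH2:2]1`? Two have to be made, C5-C3 and C1-C2, and no bond is drawn as breaking outright. C3-C2 drops to a single bond, and C5-N4 drops from a triple to a double bond. C5 and C1 both stay attached to N4, so all three heavy atoms of `C#[N+][CH2-]` end up in the ring of `C[Se][C@H:3]1[CH:5]=[N:4][CH2:1][CH2:2]1`. That ring has five members and holds both alkene carbons of `[CH2:2]=[CH:3][Se]C`. The selenium with its methyl group stays on C3.

As drawn, from left to right, this step is a 1,3-dipolar cycloaddition of a nitrile ylide to an alkene.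

What has to be known before a barrier for this step can mean anything? A barrier in a paper is always a barrier at some level, so the sceptic's opening question is what the number stands on. Here the saddle point and the minima on both sides were optimised at B3LYP-D3(BJ)/def2-SVP, and every other level below is a single point on those geometries. That leaves three things to ask of each level. How high is the barrier? What is the reaction energy? And how far does the barrier at that level lie from the barrier at the level of the optimisation?

Energies are given in electronic energy at B3LYP-D3(BJ)/def2-SVP in the gas phase and a barrier is counted from the separated molecules, unless something else is named. At the level of the optimisation, the calculation gives a barrier of 4.6 kcal/mol at B3LYP-D3(BJ)/def2-SVP in the gas phase, in electronic energy, above the separated molecules. For the whole step it has a reaction energy of -71.8 kcal/mol at B3LYP-D3(BJ)/def2-SVP in the gas phase, in electronic energy, between the separate, relaxed molecules of the two sides.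

What happens to these two numbers when the basis set is exchanged? Take B3LYP-D3(BJ)/def2-TZVP to begin with. On those geometries the calculation yields a barrier of 5.9 kcal/mol at B3LYP-D3(BJ)/def2-TZVP//B3LYP-D3(BJ)/def2-SVP in the gas phase, in electronic energy, above the separated molecules. Beside it stands a reaction energy of -67.5 kcal/mol at B3LYP-D3(BJ)/def2-TZVP//B3LYP-D3(BJ)/def2-SVP in the gas phase, in electronic energy, between the separate, relaxed molecules of the two sides. How large is the shift? From B3LYP-D3(BJ)/def2-SVP to B3LYP-D3(BJ)/def2-TZVP//B3LYP-D3(BJ)/def2-SVP the barrier, counted from the separated molecules, rises by 1.3 kcal/mol; both barriers are in electronic energy in the gas phase.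

A second exchange of basis set puts the same questions to B3LYP-D3(BJ)/6-31G(d). On the same geometries the calculation arrives at a barrier of 2.3 kcal/mol at B3LYP-D3(BJ)/6-31G(d)//B3LYP-D3(BJ)/def2-SVP in the gas phase, in electronic energy, above the separated molecules. The step as a whole comes to a reaction energy of -76.5 kcal/mol at B3LYP-D3(BJ)/6-31G(d)//B3LYP-D3(BJ)/def2-SVP in the gas phase, in electronic energy, between the separate, relaxed molecules of the two sides. And the shift? From B3LYP-D3(BJ)/def2-SVP to B3LYP-D3(BJ)/6-31G(d)//B3LYP-D3(BJ)/def2-SVP the barrier, counted from the separated molecules, falls by 2.3 kcal/mol; both barriers are in electronic energy in the gas phase.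

One level is still open, and it differs in the functional: what does B3LYP/6-31G(d) give? On those same geometries the answer is a barrier of 8.1 kcal/mol at B3LYP/6-31G(d)//B3LYP-D3(BJ)/def2-SVP in the gas phase, in electronic energy, above the separated molecules. For the whole step the figure is a reaction energy of -69.8 kcal/mol at B3LYP/6-31G(d)//B3LYP-D3(BJ)/def2-SVP in the gas phase, in electronic energy, between the separate, relaxed molecules of the two sides. Last comes the shift for this level: from B3LYP-D3(BJ)/def2-SVP to B3LYP/6-31G(d)//B3LYP-D3(BJ)/def2-SVP the barrier, counted from the separated molecules, rises by 3.5 kcal/mol; both barriers are in electronic energy in the gas phase. Outside that comparison, ωB97M-V/def2-TZVP, which benchmarks usually find more accurate, gives this step a reaction energy of -77.3 kcal/mol on the same geometries. ωB97M-V/def2-TZVP also gives this step a barrier of 6.6 kcal/mol, though there it is not clearly the better level.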